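In the step `O=[C:2]1[CH:3]=[C:5](C(F)(F)F)[C@H:1]1OC(F)(F)F>>O=[C:2]=[CH:3]/[C:5](C(F)(F)F)=[CH:1]\OC(F)(F)F`, the one bond that has to break is C2-C1, and the drawing shows no new link between atoms. Drawn bonds around it change as well: C2-C3 rises to a double bond, C5-C1 rises to a double bond, and C3-C5 drops to a single bond. C5 bears the trifluoromethyl group, C1 bears the trifluoromethoxy group, and C2 bears the carbonyl oxygen, which it keeps in the product. The reactant is a four-membered ring; the product is an open chain.

As drawn, from left to right, this step is an electrocyclic ring opening of a cyclobutenone to a vinylketene.

How high is the saddle point between these two structures? How does that height change with the kind of energy, with the level of theory and with the medium?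

Here the level is ωB97M-V/def2-TZVP//B3LYP-D3(BJ)/def2-SVP in the gas phase, energies are told in electronic energy and a barrier is measured from the reactant at its lowest located minimum, save where something else is named. In those terms the step has a barrier of 35.0 kcal/mol at ωB97M-V/def2-TZVP//B3LYP-D3(BJ)/def2-SVP in the gas phase, in electronic energy, above the reactant at its lowest located minimum.

The kinds of energy come next, beginning from that bare electronic value. With zero-point energy included, the step shows a barrier of 33.1 kcal/mol at ωB97M-V/def2-TZVP//B3LYP-D3(BJ)/def2-SVP in the gas phase, in electronic energy with zero-point energy, above the reactant at its lowest located minimum. Taken as enthalpy, the step has a barrier of 33.1 kcal/mol at ωB97M-V/def2-TZVP//B3LYP-D3(BJ)/def2-SVP in the gas phase, in enthalpy, above the reactant at its lowest located minimum. The harmonic free energy gives a barrier of 32.5 kcal/mol at ωB97M-V/def2-TZVP//B3LYP-D3(BJ)/def2-SVP in the gas phase, in free energy (harmonic, 1 atm), above the reactant at its lowest located minimum. The treatment of low modes after Grimme gives each vibration an entropy between that of a harmonic oscillator and that of a free rotor, the closer to the rotor the softer the vibration, while zero-point energy and enthalpy stay harmonic. With that treatment, the step shows a barrier of 32.8 kcal/mol at ωB97M-V/def2-TZVP//B3LYP-D3(BJ)/def2-SVP in the gas phase, in free energy (low modes after Grimme, 1 atm), above the reactant at its lowest located minimum. The standard state is the remaining choice. In the harmonic treatment, the step has a barrier of 32.5 kcal/mol at ωB97M-V/def2-TZVP//B3LYP-D3(BJ)/def2-SVP in the gas phase, in free energy (harmonic, 1 M), above the reactant at its lowest located minimum. With the low modes after Grimme, it has a barrier of 32.8 kcal/mol at ωB97M-V/def2-TZVP//B3LYP-D3(BJ)/def2-SVP in the gas phase, in free energy (low modes after Grimme, 1 M), above the reactant at its lowest located minimum. The same comparison can be made at the level of the geometries. At B3LYP-D3(BJ)/def2-SVP in the gas phase, enthalpy in place of electronic energy lowers the barrier, counted from the reactant at its lowest located minimum, by 1.9 kcal/mol. Beside that stands a free-energy case: at B3LYP-D3(BJ)/def2-SVP in the gas phase, free energy (low modes after Grimme, 1 M) in place of electronic energy lowers the barrier, counted from the reactant at its lowest located minimum, by 2.2 kcal/mol.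

The geometries now stay fixed, and the level of theory varies. How far does the barrier move? With the saddle point and the minima on both sides kept as optimised at B3LYP-D3(BJ)/def2-SVP, the barrier in electronic energy above the reactant at its lowest located minimum in the gas phase comes to 31.9 kcal/mol at B3LYP-D3(BJ)/def2-SVP, 32.4 kcal/mol at B3LYP-D3(BJ)/6-31G(d), 35.4 kcal/mol at M06-2X/6-31G(d) and 35.0 kcal/mol at ωB97M-V/def2-TZVP. The first comparison keeps the functional and changes the basis set. With B3LYP-D3(BJ)/def2-SVP as the reference, B3LYP-D3(BJ)/6-31G(d)//B3LYP-D3(BJ)/def2-SVP moves the barrier, counted from the reactant at its lowest located minimum, by no more than 0.5 kcal/mol, in electronic energy in the gas phase: the two values count as about the same. The next comparison uses another functional. With B3LYP-D3(BJ)/def2-SVP as the reference, M06-2X/6-31G(d)//B3LYP-D3(BJ)/def2-SVP gives a barrier, counted from the reactant at its lowest located minimum, that is 3.5 kcal/mol higher, in electronic energy in the gas phase.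

Solvent shifts come last, for two solvents in two continuum models each. The barrier, counted from the reactant at its lowest located minimum, moves by 0.9 kcal/mol on the way from the gas phase into a conductor-like polarizable continuum model of toluene, at B3LYP-D3(BJ)/def2-SVP, in electronic energy: the two values count as about the same. With the other model of that solvent, the barrier, counted from the reactant at its lowest located minimum, rises by 1.6 kcal/mol on the way from the gas phase into the SMD (solvation model based on density) continuum model of toluene, at B3LYP-D3(BJ)/def2-SVP, in electronic energy. For the second solvent, the barrier, counted from the reactant at its lowest located minimum, rises by 1.6 kcal/mol on the way from the gas phase into a conductor-like polarizable continuum model of acetonitrile, at B3LYP-D3(BJ)/def2-SVP, in electronic energy. In its other model, the barrier, counted from the reactant at its lowest located minimum, rises by 2.3 kcal/mol on the way from the gas phase into the SMD (solvation model based on density) continuum model of acetonitrile, at B3LYP-D3(BJ)/def2-SVP, in electronic energy.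

Where does the step lead? The step has a reaction energy of -7.8 kcal/mol at ωB97M-V/def2-TZVP//B3LYP-D3(BJ)/def2-SVP in the gas phase, in electronic energy, between the minima at the two ends of the path. The calculation also finds a reaction energy of -11.0 kcal/mol at B3LYP-D3(BJ)/def2-SVP in the gas phase, in electronic energy, between the minima at the two ends of the path.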